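Read as drawn, `C[C@@H:8](O)[C@:6](N)(O)[C:7](=O)O>>C/[C:8](O)=[C:6](\N)O.O=[CH:7]O` has a methyl group, a hydroxyl group and the hydrogen H8 on C8, and an amino group and a hydroxyl group on the neighbouring C6, which also bears the acid carbon C7. In this step, as in every member of its class, a carbon-hydrogen bond forms, a carbon-carbon bond breaks, a carbon-hydrogen bond breaks and a carbon-carbon single bond becomes a double bond; the members are steps that start from one molecule, all from two public data sets and recomputed here. Of a structure only the changing bonds, and which of them have an atom in common, decide on membership; 10 non-hydrogen atoms is the largest member's size. The reactant is a single molecule, a four-carbon carboxylic acid whose unbranched chain runs from the methyl group through C8 and C6 to C7, and C8 and C6 are both stereocentres as drawn. C7 bears a carbonyl oxygen and a hydroxyl group. C6 carries no hydrogen of its own. H8 passes from C8 to C7: the C8-H8 bond breaks and the C7-H8 bond forms. The C6-C7 bond breaks, separating the acid carbon from the chain, and C6-C8 rises to a double bond. At the saddle point H8, C8, C6 and C7 form a ring of four atoms. Two molecules leave the step. One is `O=[CH:7]O`, formic acid, in which C7 now bears the former H8. The other is `C/[C:8](O)=[C:6](\N)O`, an alkene with the new double bond between C6 and C8 and no stereocentre left at either carbon. As drawn, the methyl group and the amino group stand on the same side of that double bond. Gas phase, electronic energies, barriers from the minimum at the reactant end of the path; the geometries come from B3LYP-D3(BJ)/def2-SVP. Between B3LYP/def2-SVP and B3LYP-D3(BJ)/def2-SVP this step's barrier moves by -0.2 kcal/mol: from 61.4 kcal/mol to 61.2 kcal/mol. Of its class 309 steps are computed alike: for them that move has a median of -0.2 kcal/mol, and eight of ten lie between -0.6 kcal/mol and +0.3 kcal/mol: this step lies inside that span. In the median the class hardly moves, by -0.2 kcal/mol: what matters is the allowance; the barrier at B3LYP-D3(BJ)/def2-SVP of a next step computed alike is estimated by its barrier at B3LYP/def2-SVP with the class's median added, give or take 0.5 kcal/mol: of the steps counted, eight of ten or more bear that out. For this step the sum of 61.4 kcal/mol and the median is 61.2 kcal/mol; the barrier at B3LYP-D3(BJ)/def2-SVP is 61.2 kcal/mol, 0.0 kcal/mol away, within the allowance; without the median the distance is 0.2 kcal/mol. This step is one of the 309 steps counted.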